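`[N-:5]=[N+:7]=[O:4].C/[CH:6]=[CH:8]\OC(F)(F)F>>C[C@@H:6]1[N:5]=[N:7][O:4][C@@H:8]1OC(F)(F)F`

`[N-:5]=[N+:7]=[O:4].C/[CH:6]=[CH:8]\CC#N>>C[C@@H:6]1[N:5]=[N:7][O:4][C@@H:8]1CC#N`

The pair shown is made of two reactions of a single class: each time, from left to right as drawn, a 1,3-dipolar cycloaddition of nitrous oxide to an alkene.

One group separates the two reactions: the trifluoromethoxy member has a trifluoromethoxy group on C8, and the cyanomethyl member has a cyanomethyl group there. The left-hand side of each reaction holds two molecules. One is nitrous oxide, a chain of N5, N7 and O4 with a negative formal charge on N5 and a positive one on N7. The other is an alkene whose double bond joins C6, which bears a methyl group, to C8, which bears the changed group. The right-hand side of each reaction holds one molecule, with a five-membered ring of C6, N5, N7, O4 and C8. Two bonds form, the same in both reactions: O4-C8 and N5-C6. C8-C6 drops to a single bond, and so does O4-N7. The formal charges on N5 and N7 are gone. The changed group sits directly on C8 on both sides, so it stands on an atom whose bonds change. The trifluoromethoxy member joins it to C8 through the group's oxygen atom, and the cyanomethyl member through the group's methylene carbon. On the right-hand side, the ring neighbours of C8 are O4 and C6.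

Either member's reaction energy is a difference between the separate, relaxed molecules of the two sides: right-hand side less left-hand side; reactants and products keep the structures optimised at B3LYP-D3(BJ)/def2-SVP, at whichever level their energy is computed; the reaction energies compared are electronic ones, for the gas phase; lower means further towards the negative; at 1.0 kcal/mol or less apart, two reaction energies are too close to call.

Taken at B3LYP-D3(BJ)/def2-SVP, the reaction energy is -10.7 kcal/mol in the trifluoromethoxy member's case and -8.9 kcal/mol in the cyanomethyl member's, so that the trifluoromethoxy member lies 1.8 kcal/mol lower.

For the reaction energy at B3LYP-D3(BJ)/def2-TZVP the calculation returns -7.2 kcal/mol for the trifluoromethoxy member and -5.2 kcal/mol for the cyanomethyl member, so that the trifluoromethoxy member lies 2.0 kcal/mol lower.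

Run the cyanomethyl member's reaction forwards and the trifluoromethoxy member's backwards, on paper: the energy of that exchange is the cyanomethyl member's reaction energy less the trifluoromethoxy member's.

Putting B3LYP-D3(BJ)/def2-TZVP in place of B3LYP-D3(BJ)/def2-SVP shifts the trifluoromethoxy member's reaction energy by +3.5 kcal/mol and the cyanomethyl member's by +3.7 kcal/mol; that takes the difference from +1.8 kcal/mol to +2.0 kcal/mol: a change of 0.2 kcal/mol.

Within the class (245 counted pairs from 216 reactions), one reaction energy shifts by 3.9 kcal/mol and a pair's difference by 0.4 kcal/mol (median sizes); in eight pairs out of ten the difference changes by 0.8 kcal/mol at most; for the 179 pairs that can be ranked at B3LYP-D3(BJ)/def2-SVP, the ranking at B3LYP-D3(BJ)/def2-TZVP is the same in 162, reversed in none and too close to call in 17; this pair is one of the pairs counted for the class.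

In the case of one more pair from this class, carry the difference at B3LYP-D3(BJ)/def2-SVP over unchanged; eight times out of ten the difference at B3LYP-D3(BJ)/def2-TZVP lies within 0.8 kcal/mol of that; of the 179 ranked pairs the ranking survives in 162; one reaction energy alone shifts by 3.9 kcal/mol in the median, at least double the 0.4 kcal/mol of a difference; agreement between the two settings is counted; the accuracy of either level is a separate matter.

For this pair the rule is off by 0.2 kcal/mol, a miss within the 0.8 kcal/mol that covers eight pairs in ten; the ranking is the same both times: the trifluoromethoxy member lies lower at B3LYP-D3(BJ)/def2-SVP and at B3LYP-D3(BJ)/def2-TZVP.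

How often such an estimate holds was counted on some computed cases of the class; for further cases it may hold less often.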